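On seeing `[H]/[N:5]=[CH:2]/C.C[C:8]1([CH3:7])C[CH2:3]1>>C[CH:2]([NH2:5])[CH2:3]C[C:8](C)=[CH2:7]`, the forecaster thought of a homo-ene reaction. It reasoned that the ring bond C8-C3 would do the job of the double bond in an ordinary ene reaction. The imine was thought to be the enophile, and a hydrogen from a methyl group on C8 would go over to nitrogen.

Any chemist can read the bookkeeping off the drawing. C3-C2 forms and H7-N5 forms, while C8-C3 breaks and C7-H7 breaks. C8-C7 rises to a double bond, and C2-N5 drops to a single bond. The reacting atoms N5, C2, C3, C8, C7 and H7 make up a ring of six at the transition state.

The forecaster expected the ring opening to help, but it reasoned that breaking a ring bond and a carbon-hydrogen bond at once would cost a great deal before the new bonds paid back. The nitrogen lone pair should help with picking up the hydrogen. The two methyl groups on C8 should carry the positive character expected there as the ring opens. The forecaster concluded that the barrier would stand above that of an ordinary ene reaction with a reactive enophile.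

On the geometry, the forecaster expected the hydrogen transfer to be well along while the new carbon-carbon bond was still long. It expected bond making and bond breaking to stay balanced. The forecaster concluded that the transition state would be central rather than early or late.

Now for the molecules themselves: partner A is `C[C:8]1([CH3:7])C[CH2:3]1`, which bears C3, H7, C7 and C8, and partner B is `[H]/[N:5]=[CH:2]/C`, which bears C2 and N5. Turning to the calculation, the path has a single stage. The first thing a chemist asks is how high the climb is. As the convention for what comes, unless something else is named, an energy here is an electronic energy at ωB97M-V/def2-TZVP on geometries from B3LYP-D3(BJ)/def2-SVP in the gas phase, and a barrier is counted from the separated molecules. In the calculation, keeping the structures of the saddle point and of the minima on both sides as B3LYP-D3(BJ)/def2-SVP gave them, the barrier in electronic energy above the separated molecules in the gas phase is 56.0 kcal/mol at B3LYP-D3(BJ)/def2-SVP, 65.0 kcal/mol at M06-2X/def2-TZVP and 65.7 kcal/mol at ωB97M-V/def2-TZVP. The blind forecast of 38.0 kcal/mol for the barrier in electronic energy above the separated molecules at ωB97M-V/def2-TZVP//B3LYP-D3(BJ)/def2-SVP in the gas phase lies 27.7 kcal/mol under the calculated value.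

A chemist next asks which molecule pays for that climb. The electronic distortion energy of partner B at B3LYP-D3(BJ)/def2-SVP in the gas phase, 11.0 kcal/mol, is smaller than that of partner A, 66.8 kcal/mol. The same saddle-point geometry carries an electronic interaction energy of -21.9 kcal/mol between the two distorted partners at the transition state at B3LYP-D3(BJ)/def2-SVP in the gas phase. The frontier orbitals are the next thing to look at. The gap from the HOMO of partner A to the LUMO of partner B at B3LYP-D3(BJ)/def2-SVP, 7.3 eV, is smaller than the gap from the HOMO of partner B to the LUMO of partner A at B3LYP-D3(BJ)/def2-SVP, 8.6 eV.

Then comes the geometry, which anyone who draws mechanisms wants to see. The new carbon-carbon bond ends up with a C3-C2 distance of 1.54 Å at the product end of the path, and the optimised saddle point has a C3-C2 distance of 2.32 Å at the transition state. The forecast of 2.20 Å for C3-C2 is 0.12 Å shorter than the calculated value and counts as a hit. The bond from nitrogen to the moving hydrogen settles at an H7-N5 distance of 1.02 Å at the product end of the path, and the saddle point carries an H7-N5 distance of 1.25 Å at the transition state. The forecast of 1.35 Å for H7-N5 is 0.10 Å longer than the calculated value and counts as a hit. The two bonds being given up start from a C8-C3 distance of 1.51 Å at the reactant end of the path and a C7-H7 distance of 1.10 Å. At the saddle point the structure shows a C8-C3 distance of 1.99 Å at the transition state and a C7-H7 distance of 1.44 Å.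

Lengths alone leave a chemist comparing unlike bonds, and bond orders put them on one footing. For these numbers, charges are IAO charges and bond orders are Wiberg bond orders in the IAO basis, at B3LYP-D3(BJ)/def2-SVP. The pair of new bonds has a bond order of 0.39 for C3-C2 at the transition state and a bond order of 0.51 for H7-N5. The pair being given up keeps a bond order of 0.46 for C8-C3 and a bond order of 0.39 for C7-H7. The remaining two bonds of the reacting ring stand at a bond order of 1.35 for C8-C7 and a bond order of 1.43 for C2-N5.

The charges can be read for the atom in transit and for the atom that receives it. The moving hydrogen appears as H7 with a charge of 0.14 e at the reactant end of the path and H7 with a charge of 0.21 e at the transition state. The receiving nitrogen appears as N5 with a charge of -0.42 e at the reactant end of the path and N5 with a charge of -0.46 e at the transition state.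

How far has each bond come at the saddle point? Of the new bonds, C3-C2 stands at 40% of its change in bond order, and H7-N5 stands at 54% of its change in bond order. Of the bonds being given up, C8-C3 stands at 53% of its change in bond order, and C7-H7 stands at 58% of its change in bond order. The four forming and breaking bonds have made 51% of their change in bond order on average. As for the look of the saddle point, the blind forecast that the transition state would be central holds: the saddle point is central.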